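Take the reaction as it is drawn: `N#Cc1ccc([C@H:5]2[CH:2]=[CH:1][CH2:9][S@:3](=O)[O:8]2)cc1>>N#Cc1ccc(/[CH:5]=[CH:2]\[CH:1]=[CH2:9])cc1.O=[S:3]=[O:8]`. What sits on the reacting atoms? C5 carries one hydrogen and a phenyl ring, and that phenyl ring bears a cyano group para to C5. The ring neighbour of C5 on one side is O8, which is bonded to S3. S3 also carries a doubly bonded oxygen, and its other ring neighbour is C9, a methylene carbon. Next to C9 stands the alkene of the reactant, C1 and C2, each with one hydrogen, and C2 is bonded to C5. Count round and you have a six-membered ring of four carbons, one sulfur and one oxygen, with stereocentres drawn at C5 and S3.

The step drawn here, read from left to right, is a retro-hetero-Diels-Alder loss of sulfur dioxide from a sultine to a diene.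

Which bonds change? Two bonds break, C9-S3 and C5-O8. And what becomes of the atoms they leave behind? C9-C1 rises to a double bond, C2-C5 rises to a double bond, and C1-C2 drops to a single bond. O8-S3 rises to a double bond. What is new in the products? An open chain of four carbons with a double bond at each end: C9 is now a methylene end, and C5 bears its hydrogen and the cyano-substituted phenyl ring, drawn cis to C1 across the new double bond. S3 and its two oxygens make up sulfur dioxide.

In this class one molecule passes through the saddle point; its barriers here are measured from the reactant at its lowest located minimum, at B3LYP-D3(BJ)/def2-SVP, gas phase, on that level's own geometries and harmonic frequencies. The transition state computed for this step is the endo one. At absolute zero the vibrations still hold energy, the zero-point energy; its change up to the saddle point corrects the electronic barrier. -1.6 kcal/mol: that is the correction of this step, whose barrier is 20.5 kcal/mol in electronic energy and 18.9 kcal/mol with zero-point energy. 324 steps counted for the class: a median correction of -1.7 kcal/mol, four in five between -1.9 kcal/mol and -1.5 kcal/mol; this step's correction lies inside that range. Taking 1.7 kcal/mol off the electronic barrier of each of these steps gave the one with zero-point energy to within 0.2 kcal/mol in at least four cases in five: the margin to keep. For this step the median correction gives 18.8 kcal/mol, the computed barrier 18.9 kcal/mol: a gap of 0.1 kcal/mol, inside the margin.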